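Study notes on one proton step. The forecaster could see the structures, the bonds that change, the level and the medium; it could see no number from the calculation.

The step as drawn: `[C@@H](CC(=O)O)([NH2+:6][C@:7](OC(C)(C)C)(Oc1ccccc1)[O-:10])C(=O)N[C@H](C)C(=O)OC.c1[nH:8][c:5](=[O:4])ccc1>>N([C@H](C)C(OC)=O)C([C@@H]([NH:6][C@@:7](Oc1ccccc1)(OC(C)(C)C)[OH:10])CC(=O)O)=O.c1c[n:8][c:5](cc1)[OH:4]`

What happens here is a proton relay through 2-pyridone that turns a zwitterionic tetrahedral adduct into the neutral form.

Reading the drawing: in the substrate, N6 carries the positive formal charge and O10 the negative one. Both sit on C7, which also bears a phenoxy and a tert-butoxy group. In the pyridone, H8 sits on the ring nitrogen N8, and O4 is the carbonyl oxygen on C5. Between the two sides, O10-H8 and H6-O4 form, while N6-H6 and N8-H8 break. In the products, O10 bears the former H8 and O4 bears the former H6, and both partners are neutral.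

Now the forecast. The forecaster reasoned that opposite charges this close would be very unfavorable in the gas phase, but was mistaken to blame their closeness, which is stabilizing; the cost lies in separating charge without solvent. It thought O10 would be an extremely strong base. The forecaster thought the phenoxy and tert-butoxy groups would temper that base only slightly. The forecaster expected neutralizing the charges to release a large amount of energy, even after paying for the change of tautomer in the ring. The step should therefore be strongly downhill, and the forecaster inferred its barrier from that picture.

For the lengths, the forecaster expected the two transfers to be concerted but uneven. The motion of H8 should come first and should leave O4 more basic. That oxygen should then draw H6 from N6. The forecaster thought the transition state should be early with respect to H6 because the step would be very exothermic. H6 should stay with N6 on a moderately stretched bond, and the contact between H6 and O4 should remain long.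

Now the calculation. OrbMol v2 (a neural network potential) yielded structures and energies.

Convention for these notes: barriers start from the path's first minimum, as gas-phase electronic energy; in that minimum the molecules form one complex.

How high is the step? The calculation gives a barrier that comes to 7.2 kcal/mol. The blind guess of 3.0 kcal/mol for the barrier lay 4.2 kcal/mol too low. The start is one located arrangement of the partners, in one conformer, which need not be the lowest.

On the energy balance, this step has a reaction energy of -0.4 kcal/mol between the path's two minima, with the products still together as one complex. At this level and between these minima, the step is less downhill than the forecaster expected.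

Next, the geometry around H8. The reactant has N8-H8 at 1.04 Å in the path's first minimum, and the saddle point has N8-H8 at 1.28 Å in the transition state. On the oxygen side, the product has O10-H8 measuring 1.00 Å at the end of the path, and the saddle point has O10-H8 at 1.19 Å at the transition state.

One note on the scale used next: GFN2-xTB yielded the Wiberg bond orders.

For H8, the saddle point shows an N8-H8 bond order of 0.42 at the saddle point and an O10-H8 bond order of 0.45. For H6, it shows an N6-H6 bond order of 0.49 and an H6-O4 bond order of 0.38. Among the bonds between heavy atoms, the same structure has a C7-O10 bond order of 1.15, an N6-C7 bond order of 0.85 and an O4-C5 bond order of 1.31.

Last, the distances around H6. The reactant has N6-H6 measuring 1.04 Å at the path's start, and the saddle point has N6-H6 measuring 1.24 Å in the transition state. The forecast of 1.15 Å for N6-H6 came out 0.09 Å too short.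

On the oxygen side of H6, the product has H6-O4 measuring 0.99 Å at the path's end, and the saddle point has an H6-O4 length of 1.27 Å at the saddle point. The guess of 1.40 Å for H6-O4 proved 0.13 Å too long. The potential approximates ωB97M-V with def2-TZVPD. The energy of the saddle point was lowered by three tenths of a kcal/mol, a correction fitted to DFT on steps of this kind. Zero-point energy is left out of the electronic energies, and a hydrogen moves in this step.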